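`C[C:7](C)=[N:1]/[C:2](N)=[C:8](\C)N`

Both reactants are drawn as a chain of four reacting atoms, C7, N1, C2 and C8. The amino member is `C[C:7](C)=[N:1]/[C:2](N)=[C:8](\C)N` and the hydrogen member is `C[C:7](C)=[N:1]/[CH:2]=[C:8](\C)N`. In each, C7 carries two methyl groups and is double-bonded to N1, N1 is single-bonded to C2, and C2 is double-bonded to C8, which carries a methyl group and an amino group. The products, `C[C:7]1(C)[N:1]=[C:2](N)[C:8]1(C)N` and `C[C:7]1(C)[N:1]=[CH:2][C:8]1(C)N`, are rings of four atoms. Setting reactant beside product, C8-C7 forms, C2-C8 drops to a single bond, C2-N1 rises to a double bond, and C7-N1 drops to a single bond. The one thing that varies is the group on C2: an amino group in one member, a hydrogen in the other. C2 takes no part in the new bond; it sits next to C8, which does, and it belongs to two of the bonds that change their order.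

What would one expect from the drawings alone? The forecaster reasoned that a group on this inner carbon would act through conjugation and not through the geometry of the closing bond. It thought that two amino groups on one double bond would compete for the same pi system, so that the second one should add few benefits to the reactant. In the product the amino group was expected to stand on a carbon double-bonded to nitrogen, where its lone pair should donate cleanly. The forecaster argued that this donation would be partly available at the saddle point, and that the amino group should therefore help the transition state more than the reactant. It expected the amino member to have the lower barrier, with a gap that should be of moderate size.

A word on the energies before any of them appears: the level is B3LYP-D3/TZVP in the gas phase and the energies are given in electronic energy, unless something else is named; a barrier is counted from the reactant as the data set optimised it on its own. The energies are the RGD1 data set's own, at B3LYP-D3/TZVP; the set assigned each saddle point to its reaction with a trained classifier and reports no path followed from any of them at a DFT level; bond orders and charges are ours, at B3LYP-D3(BJ)/def2-SVP on the data set's geometries. As to which member comes out where, the blind forecast that the amino member would have the lower barrier holds: the barrier in electronic energy at B3LYP-D3/TZVP in the gas phase (above the reactant as the data set optimised it on its own) for the amino member, 30.8 kcal/mol, is lower than that for the hydrogen member, 45.0 kcal/mol. In the calculation, the barrier in electronic energy at B3LYP-D3/TZVP in the gas phase (above the reactant as the data set optimised it on its own) of the amino member lies 14.2 kcal/mol below that of the hydrogen member. On the size of that difference: the blind forecast of 3.0 kcal/mol for the gap by which the amino member would lie below the other, both barriers taken in electronic energy at B3LYP-D3/TZVP in the gas phase (above the reactant as the data set optimised it on its own), came out 11.2 kcal/mol too small.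

Next comes the saddle point of each member, and for that bond orders are Wiberg bond orders in the IAO basis and charges are IAO charges, at B3LYP-D3(BJ)/def2-SVP on the data set's geometries. The bond to ask about is the new one, C8-C7: the share of its change in bond order that C8-C7 has made at the transition state of the hydrogen member, 45%, and that at the transition state of the amino member, 42%, are about the same. On where each saddle point lies between its two sides, the transition state is central in both members. The product side is another matter: the reaction energy in electronic energy at B3LYP-D3/TZVP in the gas phase (between the molecules of the two sides, each as the data set optimised it on its own) for the hydrogen member, 22.0 kcal/mol, is higher than that for the amino member, 6.0 kcal/mol.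

That leaves the charges on the two carbons that join. C7 shows a charge of 0.14 e on C7 at the transition state of the amino member and a charge of 0.12 e on C7 at the transition state of the hydrogen member. For its partner C8, the neighbour of the varied position, the charge on C8 at the transition state of the amino member, 0.02 e, is more negative than that at the transition state of the hydrogen member, 0.07 e. Does the charge on C8 go along with the barrier in this pair? In this pair the lower barrier in electronic energy at B3LYP-D3/TZVP in the gas phase goes with the less positive charge on C8 at the transition state.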